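`C[c:4]1[cH:2][cH:5]oc(=O)[cH:3]1.CO[C:7]#[C:1]C>>CO[C:7]1=[C:1](C)[C@@H:5]2OC(=O)[C@H:3]1[C:4](C)=[CH:2]2`

`O=c1o[cH:5][cH:2][c:4](C(F)(F)F)[cH:3]1.CO[C:7]#[C:1]C>>CO[C:7]1=[C:1](C)[C@@H:5]2OC(=O)[C@H:3]1[C:4](C(F)(F)F)=[CH:2]2`

As drawn, from left to right, either reaction is a Diels-Alder reaction of a 2-pyrone with an alkyne.

Same in both: the alkyne, a three-carbon chain with a methoxy group on C7 and a methyl group on C1, its triple bond being C7-C1. Same too: the pyrone skeleton, a six-membered ring of five carbons and one oxygen. Going round from the carbonyl carbon, which is bonded to the ring oxygen, the ring runs C3, C4, C2, C5 and back to that oxygen. The diene is the run of these four carbons, with C3 and C5 as its ends.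

Two bonds form, in the methyl member and the trifluoromethyl member alike: C3-C7 and C5-C1. As drawn, nothing breaks. C3-C4 drops to a single bond, C2-C5 drops to a single bond, C4-C2 rises to a double bond, and C7-C1 drops to a double bond.

The one changed group sits on C4: a methyl group in the methyl member, a trifluoromethyl group in the trifluoromethyl member. C4 forms no new bond itself. It is next to C3, which gains the bond to C7, and two bonds away from C5.

Each product is bicyclic, with C3 and C5 as bridgeheads. Three bridges join them: C7 and C1 with their double bond, C4 and C2 with theirs, and the ester unit of carbonyl carbon and ring oxygen.

The level and the medium stay the same throughout: B3LYP-D3(BJ)/def2-SVP, in the gas phase; gaps of 1.0 kcal/mol or less are left uncalled; one set of geometries, from B3LYP-D3(BJ)/def2-SVP, serves both kinds of energy, and the harmonic frequencies come from there too; for either member a barrier is the height above the separated molecules; 298.15 K and 1 atm, ideal gas, are the conditions of the free energies; two freely moving molecules have become one body at the saddle point, which trades translation and rotation for vibration, and the free energy counts this trade where the electronic energy does not.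

In electronic energy the calculation gives 19.9 kcal/mol for the methyl member and 17.9 kcal/mol for the trifluoromethyl member; the gap is 2.0 kcal/mol, and the lower barrier is the trifluoromethyl member's.

The methyl member comes to a barrier of 34.2 kcal/mol in free energy, the trifluoromethyl member to one of 32.4 kcal/mol: the trifluoromethyl member has the lower barrier, by 1.8 kcal/mol.

With the change of the kind of energy the methyl member's barrier moves by +14.3 kcal/mol and the trifluoromethyl member's by +14.5 kcal/mol; the gap, the trifluoromethyl member's barrier less the methyl member's, goes from -2.0 kcal/mol to -1.8 kcal/mol: a move of 0.2 kcal/mol.

Taking the counted pairs of the class together, 550 pairs of 320 reactions, by size, the median move is 13.3 kcal/mol for a barrier and 0.6 kcal/mol for a gap, and eight gaps of ten move by 1.9 kcal/mol or less; of the 355 pairs whose gap is called in electronic energy, the order in free energy is the same in 275, the reverse in 4 and too close to call in 76; this pair is one of those counted.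

If a further pair of this class is in question, the estimate of the gap in free energy is the gap in electronic energy, to within 1.9 kcal/mol in eight cases of ten; the barriers themselves move at least twice as far: 13.3 kcal/mol in the median against 0.6 kcal/mol; the 1.9 kcal/mol comes from the spread of the gaps' moves and says nothing of the error of the harmonic treatment.

Here the gap moves by 0.2 kcal/mol, which is within the allowance of 1.9 kcal/mol; the pair's order holds: the trifluoromethyl member has the lower barrier in electronic energy and in free energy.

How often such an estimate holds was counted on some computed cases of the class; for further cases it may hold less often.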